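Which bonds have to be made in `Br[C:4]([CH:3]=[CH2:7])=[CH2:6].O=C/[CH:2]=[CH:1]/c1ccco1>>O=C[C@@H:2]1[CH2:6][C:4](Br)=[CH:3][CH2:7][C@H:1]1c1ccco1`? C7-C1 forms and C6-C2 forms, and these are the two new bonds. No bond breaks outright. C1-C2, C7-C3 and C4-C6 each drop to a single bond, and C3-C4 rises to a double bond. C7 is joined to C1 and C6 to C2, so a ring of six atoms closes. Bromine stays on C4, the formyl group on C2 and the furan ring on C1. As drawn, from left to right, this step is a Diels-Alder reaction.

The saddle point under study is the endo one, with the formyl group s-cis to the C1-C2 double bond and the reacting atoms in a ring of six atoms. How high does it lie? From which zero is that height taken? And how far does it move when the method or the surroundings change? All of this has to be known before anyone quotes "the barrier".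

A figure needs a convention first: the level is ωB97M-V/def2-TZVP//B3LYP-D3(BJ)/def2-SVP in the gas phase and the energies are given in electronic energy, unless something else is named; a barrier is counted from the separated molecules. Under it the calculation gives a barrier of 19.6 kcal/mol in electronic energy above the separated molecules at ωB97M-V/def2-TZVP//B3LYP-D3(BJ)/def2-SVP in the gas phase.

Is that starting point the only one to ask about? Two partners offer two zeros: the separated molecules and the complex that they form. How far apart do those two lie? Counted from the complex of the two partners the barrier in electronic energy at B3LYP-D3(BJ)/def2-SVP in the gas phase is 3.2 kcal/mol higher than counted from the separated molecules. Keep basis-set superposition in mind: with a double-zeta basis, partners that sit close use each other's basis functions, so the complex and the saddle point both come out a few kcal/mol too low relative to the separated molecules. That gap belongs to the level of the geometry, whereas the first figure came from the level of the convention. What does the complex give there? The step then stands at a barrier of 20.8 kcal/mol in electronic energy above the complex of the two partners at ωB97M-V/def2-TZVP//B3LYP-D3(BJ)/def2-SVP in the gas phase.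

Next, hold the structures still and change the method alone. The barrier in electronic energy above the separated molecules in the gas phase, always with the saddle point and the minima on both sides as optimised at B3LYP-D3(BJ)/def2-SVP, comes to 13.9 kcal/mol at B3LYP-D3(BJ)/def2-SVP, 25.6 kcal/mol at B3LYP/6-31G(d), 13.5 kcal/mol at B3LYP-D3(BJ)/6-31G(d), 15.1 kcal/mol at M06-2X/6-31G(d) and 19.6 kcal/mol at ωB97M-V/def2-TZVP. What does each change amount to, measured against the level of the geometry? Going from B3LYP-D3(BJ)/def2-SVP to B3LYP/6-31G(d)//B3LYP-D3(BJ)/def2-SVP, in electronic energy in the gas phase, raises the barrier, counted from the separated molecules, by 11.7 kcal/mol. Next, going from B3LYP-D3(BJ)/def2-SVP to B3LYP-D3(BJ)/6-31G(d)//B3LYP-D3(BJ)/def2-SVP, in electronic energy in the gas phase, moves the barrier, counted from the separated molecules, by 0.4 kcal/mol, which counts as about the same. The third comparison is this: going from B3LYP-D3(BJ)/def2-SVP to M06-2X/6-31G(d)//B3LYP-D3(BJ)/def2-SVP, in electronic energy in the gas phase, raises the barrier, counted from the separated molecules, by 1.2 kcal/mol.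

The surroundings remain to be tested, with two continuum models for each of two solvents. Going from the gas phase to a conductor-like polarizable continuum model of acetonitrile at B3LYP-D3(BJ)/def2-SVP, in electronic energy, moves the barrier, counted from the separated molecules, by 0.8 kcal/mol, which counts as about the same, and going from the gas phase to the SMD (solvation model based on density) continuum model of acetonitrile at B3LYP-D3(BJ)/def2-SVP, in electronic energy, moves the barrier, counted from the separated molecules, by 0.4 kcal/mol, which counts as about the same. Going from the gas phase to a conductor-like polarizable continuum model of toluene at B3LYP-D3(BJ)/def2-SVP, in electronic energy, moves the barrier, counted from the separated molecules, by 0.5 kcal/mol, which counts as about the same, and going from the gas phase to the SMD (solvation model based on density) continuum model of toluene at B3LYP-D3(BJ)/def2-SVP, in electronic energy, moves the barrier, counted from the separated molecules, by 0.8 kcal/mol, which counts as about the same.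

Where does the step lead? The step has a reaction energy in electronic energy between the minima at the two ends of the path at ωB97M-V/def2-TZVP//B3LYP-D3(BJ)/def2-SVP in the gas phase that comes to -39.9 kcal/mol. The step also has a reaction energy in electronic energy between the minima at the two ends of the path at B3LYP-D3(BJ)/def2-SVP in the gas phase that comes to -34.2 kcal/mol.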